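`[CH:4]#[N+:8][NH-:9].COC(=O)CN1C(=O)[CH:1]=[CH:7]C1=O`

Which bonds have to be made and broken between C4, N8 and N9 on one side and C1 and C7 on the other? Read them off the reaction as drawn: `[CH:4]#[N+:8][NH-:9].COC(=O)CN1C(=O)[CH:1]=[CH:7]C1=O>>COC(=O)CN1C(=O)[C@@H:1]2[CH:4]=[N:8][NH:9][C@@H:7]2C1=O`. The step drawn here, read from left to right, is a 1,3-dipolar cycloaddition of a nitrile imine to an alkene.

Start with what is new. Two bonds form: C4-C1 and N9-C7. Nothing breaks outright in the drawn structures. What, then, happens to the multiple bonds? C4-N8 drops from a triple to a double bond, and C1-C7 drops to a single bond.

Now look at what carries these atoms. The nitrile imine is a chain of three heavy atoms: C4 bears one hydrogen and is triply bonded to N8, N8 carries the formal positive charge, and N9 bears one hydrogen and the formal negative charge. You will find no other substituent on it.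

And the partner? Its reacting atoms lie in a five-membered imide ring, made up of a ring nitrogen, two carbonyl carbons, and C1 and C7, which are joined by the double bond. C1 and C7 each bear one hydrogen and one carbonyl carbon. The ring nitrogen carries a methylene group, and that methylene group carries a methyl ester. As drawn, the two alkene carbons are equivalent, so only the labels tell C1 from C7.

At the saddle point, the reacting atoms form a ring of five atoms.

What is new in the product? A five-membered ring of C1, C4, N8, N9 and C7, fused to the imide ring along C1-C7. C4 now bears its hydrogen, C1 and the double bond to N8, while N9 bears its hydrogen, N8 and C7. The formal charges are gone, and C1 and C7 are drawn as stereocentres.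

Electronic energies in the gas phase, barriers from the complex of the two partners; both levels on geometries from B3LYP-D3(BJ)/def2-SVP. The two molecules first bind to a complex that lies 9.5 kcal/mol below them at M06-2X/def2-TZVP; the saddle point lies above that complex and 2.7 kcal/mol below the separated molecules: hence the barriers here count from the complex. From M06-2X/def2-TZVP to ωB97M-V/def2-TZVP this step's barrier goes from 6.8 kcal/mol to 6.0 kcal/mol: by -0.8 kcal/mol. Of its class 285 steps are computed alike: for them that move has a median of -1.0 kcal/mol, and eight of ten lie between -1.4 kcal/mol and -0.5 kcal/mol: this step lies inside that span. A next step of this class computed alike: its barrier at M06-2X/def2-TZVP plus the class's median, give or take 0.5 kcal/mol, is what to expect at ωB97M-V/def2-TZVP: it held in eight of ten or more of these steps. For this step the sum is 5.8 kcal/mol and the barrier at ωB97M-V/def2-TZVP 6.0 kcal/mol: 0.2 kcal/mol apart, within the allowance; taken as it is, the barrier at M06-2X/def2-TZVP misses that at ωB97M-V/def2-TZVP by 0.8 kcal/mol; this step is one of the 285 steps counted.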